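In `[H]/[N:5]=[CH:3]/[C:8](C)=[C:7]=[NH:2].C=[CH2:9]>>[H]/[N:2]=[C:7](\[C:8](C)=[CH:3]/[NH2:5])[CH:9]=C`, the bonds to be made are C7-C9 and N5-H9, and the bond to be broken is C9-H9. The bonds that change in this step: a carbon-carbon bond forms, a hydrogen-nitrogen bond forms, a carbon-hydrogen bond breaks, a carbon-carbon single bond becomes a double bond, a carbon-carbon double bond becomes a single bond and a carbon-nitrogen double bond becomes a single bond; the members of its class, steps that start from two molecules, drawn from a public data set and recomputed here, share this pattern. The sorting looks at the changing bonds and at which of them share an atom, at nothing beyond in the molecules; the members hold up to 9 non-hydrogen atoms. One reactant, `[H]/[N:5]=[CH:3]/[C:8](C)=[C:7]=[NH:2]`, is an open chain running from N5 through C3, C8 and C7 to N2. N5 bears one hydrogen and is doubly bonded to C3, and C3 bears one hydrogen and is singly bonded to C8. C8 carries a methyl group and is doubly bonded to C7, a carbon with no hydrogen of its own, whose second double bond runs to N2, which bears one hydrogen. The other reactant, `C=[CH2:9]`, is ethylene: C9 is one of its two carbons, and H9 is one of the two hydrogens on C9. C7 is the atom that receives C9, and N5 is the atom that receives H9. In the same step, N5-C3 drops to a single bond, C8-C3 rises to a double bond and C7-C8 drops to a single bond. Six of the seven reacting atoms form a ring at the saddle point, and N2 lies outside it. The product, `[H]/[N:2]=[C:7]([CH:9]=C)\[C:8](C)=[CH:3]/[NH2:5]`, has a new vinyl group on C7, attached through C9, which now bears one hydrogen, and N5 is now an amino nitrogen carrying the former H9 and its own hydrogen. In this class two molecules meet at the saddle point; its barriers here are measured from the separated molecules, at B3LYP-D3(BJ)/def2-SVP, gas phase, on that level's own geometries and harmonic frequencies. Vibrations keep half a quantum each even at absolute zero: the zero-point energy; its change on the way to the saddle point goes into the barrier. A correction of -0.3 kcal/mol leads from this step's barrier of 32.0 kcal/mol in electronic energy to 31.7 kcal/mol with zero-point energy. -1.2 kcal/mol is the median correction over 48 of the class's steps, and -2.0 kcal/mol to -0.3 kcal/mol holds four in five of them; the step told here lies at the upper end of that range. A margin of 0.9 kcal/mol around the electronic barrier less 1.2 kcal/mol took in at least four in five of these steps: keep it for a further step. Checked on this step itself: 30.8 kcal/mol from the rule, 31.7 kcal/mol from the calculation, a distance of 0.9 kcal/mol, inside the margin. This step's electronic barrier is better taken from ωB97M-V/def2-TZVP, which on the same geometries gives 41.2 kcal/mol.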